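In `C[C:11]1=[C:2](Oc2ccccc2)[CH2:5][CH:6]=[CH:4][CH2:3]1>>C[c:11]1[c:2](Oc2ccccc2)[cH:5][cH:6][cH:4][cH:3]1.[H][H]`, one bond has to be made, H5-H3, and two have to be broken, H5-C5 and C3-H3. As drawn, from left to right, this step is a loss of dihydrogen from a cyclohexa-1,4-diene to an arene. The reactant is a six-membered carbon ring with its atoms in the sequence C11, C2, C5, C6, C4, C3. It carries two ring double bonds, C2-C11 and C4-C6. C11 bears a methyl group, and C2 bears a phenoxy group joined through its oxygen, so these two substituents stand on neighbouring carbons at one of the double bonds. The other double bond has one hydrogen on each of its carbons, C6 and C4, and carries no substituent. C5 and C3 are the two methylene carbons of the ring, each with two hydrogens. They are linked through C2 and C11 on one side and through C6 and C4 on the other, so they stand opposite each other in the ring. C5 is attached to the phenoxy-bearing C2, and C3 to the methyl-bearing C11. One hydrogen leaves each methylene carbon, H5 from C5 and H3 from C3, and the pair departs as one molecule of dihydrogen, the second product. C5-C2, C5-C6, C11-C3 and C3-C4 gain double-bond character, and C2-C11 and C4-C6 give up theirs. The organic product is a diaryl ether with a new benzene ring where the diene ring stood; the methyl group and the phenoxy group remain on neighbouring carbons, and C3, C4, C5 and C6 each bear one hydrogen. Gas phase, electronic energies, barriers from the reactant at its lowest located minimum; the geometries come from B3LYP-D3(BJ)/def2-SVP. From B3LYP-D3(BJ)/def2-SVP to ωB97M-V/def2-TZVP this step's barrier goes from 48.3 kcal/mol to 52.2 kcal/mol: by +3.9 kcal/mol. Its class, 73 steps computed alike, has a median of +3.6 kcal/mol for that change, with eight of ten from +3.2 kcal/mol to +4.0 kcal/mol: this step lies inside that span. The barrier at B3LYP-D3(BJ)/def2-SVP with the class's median added came within 0.4 kcal/mol of the barrier at ωB97M-V/def2-TZVP in eight of ten or more of these steps: allow for as much on a next step of the class. Held against this step: the sum, 51.9 kcal/mol, lies 0.3 kcal/mol from the barrier at ωB97M-V/def2-TZVP, 52.2 kcal/mol: inside the allowance.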